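How do the two ring closures open to the azide `[N-:8]=[N+:3]=[N:7]c1ccccc1Cl` and the alkyne `[CH:4]#[C:5]C` compare at their transition states, and does either have the lower barrier?

Both paths start from these two molecules. In the azide the nitrogen chain runs N7, N3, N8, with N7 carrying the chlorophenyl ring and N8 at the free terminus. In the alkyne, C4 carries the hydrogen and C5 carries the methyl group. Each path joins the two ends of the nitrogen chain to the two alkyne carbons: two bonds form, and each product holds a five-membered ring in which N3 stands between N7 and N8 and C4 stays bonded to C5.

The paths part over which carbon goes to which nitrogen. On the path named substituted carbon at terminal nitrogen, drawn as `Clc1ccccc1[N:7]=[N+:3]=[N-:8].C[C:5]#[CH:4]>>C[c:5]1[n:8][n:3][n:7](-c2ccccc2Cl)[cH:4]1`, N7-C4 and N8-C5 form, and the product is `C[c:5]1[cH:4][n:7](-c2ccccc2Cl)[n:3][n:8]1`. There, C4 stands between the two ring atoms that carry the methyl group and the chlorophenyl ring. On the path named substituted carbon at substituted nitrogen, drawn as `Clc1ccccc1[N:7]=[N+:3]=[N-:8].C[C:5]#[CH:4]>>C[c:5]1[n:7](-c2ccccc2Cl)[n:3][n:8][cH:4]1`, N7-C5 and N8-C4 form, and the product is `Cc1cnnn1-c1ccccc1Cl`. There, the methyl group and the chlorophenyl ring sit on neighbouring ring atoms.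

Throughout, the charges are IAO charges and the bond orders are of Wiberg's kind, in the IAO basis, at B3LYP-D3(BJ)/def2-SVP. Three matters are open. How far have the new bonds come at each transition state? What barrier does each path have? And where do the two transition states differ?

Take the new bonds. The optimised structure has 2.19 Å for N7-C4 and 2.15 Å for N8-C5 at the transition state of the substituted carbon at terminal nitrogen path. As for their progress, at the transition state of the substituted carbon at terminal nitrogen path, N8-C5 and N7-C4 are about equally far along. The rival saddle point has 2.26 Å for N7-C5 and 2.08 Å for N8-C4 at the transition state of the substituted carbon at substituted nitrogen path. Where on the path do these saddle points stand? In the calculation, the transition state is early in both paths.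

Energies come in next, and here the level is ωB97M-V/def2-TZVP//B3LYP-D3(BJ)/def2-SVP in the gas phase, energies are told in electronic energy and a barrier is measured from the separated molecules, save where something else is named. For the two barriers, the barrier in electronic energy above the separated molecules at ωB97M-V/def2-TZVP//B3LYP-D3(BJ)/def2-SVP in the gas phase on the substituted carbon at terminal nitrogen path, 19.0 kcal/mol, and that on the substituted carbon at substituted nitrogen path, 18.4 kcal/mol, are about the same. Put as a gap, the barrier in electronic energy above the separated molecules at ωB97M-V/def2-TZVP//B3LYP-D3(BJ)/def2-SVP in the gas phase of the substituted carbon at substituted nitrogen path and that of the substituted carbon at terminal nitrogen path lie 0.6 kcal/mol apart, which counts as about the same. The verdict is plain: the substituted carbon at substituted nitrogen path and the substituted carbon at terminal nitrogen path lie too close to name a winner.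

What of the two products? Here the reaction energy in electronic energy between the separate, relaxed molecules of the two sides at ωB97M-V/def2-TZVP//B3LYP-D3(BJ)/def2-SVP in the gas phase on the substituted carbon at terminal nitrogen path, -72.4 kcal/mol, and that on the substituted carbon at substituted nitrogen path, -73.0 kcal/mol, are about the same.

Now the atoms at the saddle points. N8 meets C5 on one path and C4 on the other, and the charge on N8 at the transition state of the substituted carbon at terminal nitrogen path, -0.15 e, and that at the transition state of the substituted carbon at substituted nitrogen path, -0.13 e, are about the same. The alkyne carbons come next, each with its own charge. One saddle point has -0.20 e on C4 at the transition state of the substituted carbon at terminal nitrogen path and -0.02 e on C5. The other has -0.22 e on C4 at the transition state of the substituted carbon at substituted nitrogen path and 0.01 e on C5.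

Beside the barriers above stands a second pair: the barrier in electronic energy above the separated molecules at B3LYP-D3(BJ)/def2-SVP in the gas phase on the substituted carbon at terminal nitrogen path, 14.1 kcal/mol, and that on the substituted carbon at substituted nitrogen path, 13.3 kcal/mol, are about the same.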